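`FC(F)(F)[C:7]#[N+:6][O-:8].CCN(C)[C:2]#[N:5]`

Start with the ring of atoms in which the bonds change, five of them at the saddle point: C7, N6, O8, C2 and N5, in the reaction `FC(F)(F)[C:7]#[N+:6][O-:8].CCN(C)[C:2]#[N:5]>>CCN(C)[c:2]1[o:8][n:6][c:7](C(F)(F)F)[n:5]1`. As drawn, from left to right, this step is a 1,3-dipolar cycloaddition of a nitrile oxide to a nitrile.

What is the left-hand molecule? Its reacting part is a chain of three atoms, C7, N6 and O8. C7 is joined to N6 by a triple bond, and N6 is joined to O8 by a single bond. N6 carries a formal positive charge and O8 a formal negative charge. O8 bears nothing further, while C7 bears a trifluoromethyl group.

And the right-hand molecule? Its reacting part is the cyano group, with C2 joined to N5 by a triple bond. N5 is the end of the molecule and bears nothing further. C2 bears an amino nitrogen, and that nitrogen carries an ethyl group and a methyl group. You find no formal charge anywhere in this molecule.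

Which atoms meet? The two ends of the chain meet the two atoms of the cyano group: C7 pairs with N5, and O8 pairs with C2. So two bonds form, C7-N5 and O8-C2.

What becomes of the two triple bonds? C7-N6 drops to a double bond. N5-C2 drops to a double bond as well.

Now look at the product. C7-N5 and O8-C2 close a new ring, and the formal charges on N6 and O8 are gone. In that ring, C7 keeps its trifluoromethyl group and C2 keeps its amino nitrogen, with the ethyl and methyl groups still in place.

In this class two molecules meet at the saddle point; level, geometries and harmonic frequencies: B3LYP-D3(BJ)/def2-SVP; ideal gases, 298.15 K, 1 atm each; barriers count from the separated molecules. A Gibbs free energy of activation adds to the electronic barrier the changes in zero-point energy, thermal enthalpy and, times minus the temperature, entropy. In electronic energy 6.7 kcal/mol, in free energy 18.9 kcal/mol: this reaction's correction comes to +12.2 kcal/mol. Two molecules become one unit at the saddle point, so free motion turns into vibration: the entropy term alone comes to +12.0 kcal/mol. 56 reactions of the class are counted: their median correction is +12.7 kcal/mol, and four of five run from +11.7 kcal/mol to +13.6 kcal/mol; here it lies inside that range. Among these reactions a correction of +12.7 kcal/mol brought the electronic barrier to the one in free energy, within a margin of 1.0 kcal/mol, in at least four cases in five. This reaction's own sum, 19.4 kcal/mol, misses the computed 18.9 kcal/mol by 0.5 kcal/mol: inside the margin.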